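`C=C[C:10]#[N+:5][O-:4].O=C1C=C(Cl)C(=O)[CH:1]=[CH:6]1`
`C=C[C:10]#[N+:5][O-:4].O=C1C=CC(=O)[CH:3]=[C:2]1Cl`

Which groups sit at the reacting atoms? One molecule, `C=C[C:10]#[N+:5][O-:4]`, is a short chain: a vinyl group stands on C10, C10 is bonded to N5, and N5 is bonded to the terminal oxygen O4, with a positive charge drawn on N5 and a negative one on O4. The other molecule, `O=C1C=CC(=O)C(Cl)=C1`, is a six-membered ring with two carbonyl groups opposite each other and two carbon-carbon double bonds between them. The double bond C1-C6 has a hydrogen on each carbon. The double bond C2-C3 has chlorine on C2 and hydrogen on C3. C1 and C2 are bonded to the same carbonyl carbon, and C6 and C3 are bonded to the other one.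

Which bonds can form? The ends C10 and O4 can add across either double bond, in either orientation, and that makes four paths. In each of them two new bonds form, and the reacting atoms form a ring of five atoms. Path 1 forms C10-C6 and O4-C1, giving `C=C[C:10]1=[N:5][O:4][C@H:1]2C(=O)C(Cl)=CC(=O)[C@@H:6]12`. Path 3 forms C10-C2 and O4-C3, giving `C=C[C:10]1=[N:5][O:4][C@H:3]2C(=O)C=CC(=O)[C@@:2]12Cl`. Path 2 uses the bond C1-C6 in the opposite orientation: it forms C10-C1 and O4-C6, giving `C=C[C:10]1=[N:5][O:4][C@H:6]2C(=O)C=C(Cl)C(=O)[C@@H:1]12`. Path 4 does the same with the chlorinated bond: it forms C10-C3 and O4-C2, giving `C=CC1=NO[C@]2(Cl)C(=O)C=CC(=O)[C@H]12`.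

What might the structures alone lead one to think? The forecaster expected that path 3 would have the highest barrier. It reasoned that C10, with its vinyl group, would be the more demanding end of the molecule. It argued that placing C10 on C2 would force the chlorine against the vinyl group. Path 4 was thought to escape that by sending the small oxygen to C2. That path would still have to build a quaternary centre bearing chlorine, and donation from the chlorine should make C2-C3 a poorer partner than the plain bond. The forecaster judged that both paths on the chlorinated bond would lie above both paths on the plain bond. For the remaining pair, the forecaster reasoned that the chlorine would withdraw inductively from the carbonyl next to C1. It thought that this would leave C6 the more electron-poor end of the double bond. It reasoned that the more nucleophilic O4 would go to C6 and that C10 would take C1. The forecaster expected that path 2 would lie just below path 1.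

The level is ωB97M-V/def2-TZVP//B3LYP-D3(BJ)/def2-SVP in the gas phase and the energies are given in electronic energy, unless something else is named; a barrier is counted from the separated molecules. As to the sequence of the four barriers, the blind forecast that the barriers would rise in the order path 2, path 1, path 4 and path 3 holds as far as the calculation tells them apart: in rising order of the barrier in electronic energy above the separated molecules at ωB97M-V/def2-TZVP//B3LYP-D3(BJ)/def2-SVP in the gas phase: path 1, 8.8 kcal/mol, and path 2, 8.9 kcal/mol, and path 4, 9.7 kcal/mol, about the same; path 3, 11.7 kcal/mol.

How far apart do path 1 and path 2 stand? The barrier in electronic energy above the separated molecules at ωB97M-V/def2-TZVP//B3LYP-D3(BJ)/def2-SVP in the gas phase of path 1 and that of path 2 lie 0.1 kcal/mol apart, which counts as about the same. For this pair, path 1 and path 2 lie too close to name a winner.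

Path 4 and path 3 are now set beside path 1. The barrier in electronic energy above the separated molecules at ωB97M-V/def2-TZVP//B3LYP-D3(BJ)/def2-SVP in the gas phase of path 4 and that of path 1 lie 0.9 kcal/mol apart, which counts as about the same. The barrier in electronic energy above the separated molecules at ωB97M-V/def2-TZVP//B3LYP-D3(BJ)/def2-SVP in the gas phase of path 3 lies 2.9 kcal/mol above that of path 1. Across the four paths the calculation finds a range of 2.9 kcal/mol between the lowest and the highest value of the barrier in electronic energy above the separated molecules at ωB97M-V/def2-TZVP//B3LYP-D3(BJ)/def2-SVP in the gas phase in the series.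

The transition states come next. The charges are IAO charges and the bond orders are of Wiberg's kind, in the IAO basis, at B3LYP-D3(BJ)/def2-SVP. The optimised structure of path 1 has C10-C6 at 2.14 Å and O4-C1 at 2.25 Å at the transition state of path 1. Path 3 shows C10-C2 at 2.13 Å and O4-C3 at 2.18 Å at the transition state of path 3. Path 2 shows C10-C1 at 2.15 Å and O4-C6 at 2.23 Å at the transition state of path 2. Path 4 shows C10-C3 at 2.10 Å and O4-C2 at 2.33 Å at the transition state of path 4. On that last path, C10-C3 is further along than O4-C2 at the transition state of path 4. As for the position along the way, the transition state is early in all four paths.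

What charge do the ring carbons carry at these points? On the ring carbon meeting C10, path 1 shows a charge of -0.19 e on C6 at the transition state of path 1 and path 3 shows a charge of -0.07 e on C2 at the transition state of path 3. On the same kind of carbon, path 2 shows a charge of -0.20 e on C1 at the transition state of path 2 and path 4 shows a charge of -0.20 e on C3 at the transition state of path 4. On the ring carbon meeting O4, path 3 shows a charge of -0.13 e on C3 at the transition state of path 3 and path 4 shows a charge of -0.02 e on C2 at the transition state of path 4.

What of the products? In rising order of the reaction energy in electronic energy between the separate, relaxed molecules of the two sides at ωB97M-V/def2-TZVP//B3LYP-D3(BJ)/def2-SVP in the gas phase: path 4, -44.0 kcal/mol; path 1, -42.4 kcal/mol, and path 2, -42.0 kcal/mol, about the same; path 3, -38.3 kcal/mol.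

The same four barriers can be read once again at the level of the geometries. Path 1 has a barrier of 3.8 kcal/mol in electronic energy above the separated molecules at B3LYP-D3(BJ)/def2-SVP in the gas phase on path 1. Path 3 has a barrier of 7.1 kcal/mol in electronic energy above the separated molecules at B3LYP-D3(BJ)/def2-SVP in the gas phase on path 3. Path 2 comes to a barrier of 4.1 kcal/mol in electronic energy above the separated molecules at B3LYP-D3(BJ)/def2-SVP in the gas phase on path 2. Path 4 comes to a barrier of 4.9 kcal/mol in electronic energy above the separated molecules at B3LYP-D3(BJ)/def2-SVP in the gas phase on path 4.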